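`c1(c(c([c:4](F)[c:1]([C:8]([N:3]([CH2:6][C@H]2N([C@H](c3ccccc3)SC2)C(=O)c2ccccc2)[CH2:2][C:5](O)=O)=[O:7])c1F)F)F)F`

The moving part is the bond C8-N3 in `c1(c(c([c:4](F)[c:1]([C:8]([N:3]([CH2:6][C@H]2N([C@H](c3ccccc3)SC2)C(=O)c2ccccc2)[CH2:2][C:5](O)=O)=[O:7])c1F)F)F)F`. The motion is a rotation around the bond from carbon to nitrogen in a tertiary amide. On one side, C8 carries the carbonyl oxygen O7 and, through C1, a pentafluorophenyl ring. On the other, N3 carries two methylene groups. C2 leads to the carboxylic acid carbon C5, and C6 leads to a five-membered ring holding sulfur and nitrogen. That ring bears a benzoyl group on its nitrogen and a phenyl group on the carbon between its two heteroatoms. Both energies and geometries were computed with the neural network potential OrbMol v2.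

The drawing leaves several matters open. Which methylene group stands beside O7 at each end of the turn? Where do the two groups go on the way across? Does C8-N3 stretch during the turn, and does N3 stay planar? Does the fluorinated ring keep its tilt, and does the acid arm stay still? What does the crossing cost?

In the form it leaves C6 stands on the side of O7, and in the form it reaches C2 does. In the form it leaves the torsion O7-C8-N3-C2 is about -170°, at the saddle point 83°, in the form it reaches about -10°. The torsion angle O7-C8-N3-C6 reads -52° at the saddle point, against about 5° in the form it leaves and about 180° in the form it reaches. At the saddle point both groups on N3 lean toward O7, one on each face of the carbonyl plane. C8-N3 is 1.36 Å in the form it leaves, 1.43 Å at the saddle point and 1.36 Å in the form it reaches. The total of the bond angles around N3 goes from 359° in the form it leaves to about 345° in the transition state and to 360° in the form it reaches. At the transition state C8-C1 measures 1.51 Å; it is 1.51 Å in the form it leaves and 1.52 Å in the form it reaches. A turn about C8-C1 comes with the motion. The tilt about C8-C1, counted from flat, is about 65° in the form it leaves, about 45° at the saddle point and about 70° in the form it reaches. The group joined through C5-C2 turns as well.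

Values are gas-phase electronic energy, measured from the starting minimum, save where noted. The step requires a climb of 21.8 kcal/mol in electronic energy to the saddle point and carries a free energy barrier of 21.7 kcal/mol at 298 K and one atmosphere (low modes treated after Grimme). The barrier comes from a single starting conformer. The end lies 2.3 kcal/mol above the start in electronic energy. The free energy of the step at 298 K comes to 1.9 kcal/mol. OrbMol v2 aims to copy ωB97M-V in def2-TZVPD. The form reached then faces 19.5 kcal/mol in electronic energy for the reverse step. Just one of the two paths over the top was calculated.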